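The bonds to make and break are read off `C[C:9](C)([S@@+:1](c1cc(F)cc(F)c1)[CH2-:3])[CH3:7]>>Fc1cc(F)cc([S:1][CH3:3])c1.C[C:9](C)=[CH2:7]`: H7-C3 forms, H7-C7 breaks and C9-S1 breaks. C7-C9 rises to a double bond. In the drawn reactant, S1 carries a formal positive charge, and C3, the methylene carbon bonded to it, carries a formal negative charge. S1 also bears a difluorophenyl ring and C9, the quaternary carbon of a tert-butyl group. C7 is one of the three methyl carbons on C9, and H7 is one of the hydrogens on C7. C7 and C3 are linked through C9 and S1, so H7 passes between two carbons of one molecule. On the right, C3 is the methyl carbon of the sulfide, and C9 and C7 are the two ends of the double bond of the alkene. The step drawn here, read from left to right, is an alpha',beta elimination of a free sulfonium ylide over five centres, the ylide carbon taking the beta hydrogen, giving an alkene and a sulfide.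

The saddle point of this step and the minima on both sides were optimised at B3LYP-D3(BJ)/def2-SVP in gas phase. The other levels, B3LYP/6-31G(d), ωB97X-D/6-311+G(d,p) and ωB97M-V/def2-TZVP, are single points on those geometries. How high is the barrier at each level? How far apart do the numbers lie from one level to the next? What is the reaction energy at each level? One convention comes first: unless something else is named, an energy here is an electronic energy at B3LYP-D3(BJ)/def2-SVP in the gas phase and a barrier is counted from the reactant at its lowest located minimum.

The shifts are taken from the geometry's own level. The first level to take is B3LYP/6-31G(d). Set against B3LYP-D3(BJ)/def2-SVP, B3LYP/6-31G(d)//B3LYP-D3(BJ)/def2-SVP raises the barrier, counted from the reactant at its lowest located minimum, by 1.5 kcal/mol; both barriers are in electronic energy in the gas phase. Next stands ωB97X-D/6-311+G(d,p). Set against B3LYP-D3(BJ)/def2-SVP, ωB97X-D/6-311+G(d,p)//B3LYP-D3(BJ)/def2-SVP raises the barrier, counted from the reactant at its lowest located minimum, by 6.4 kcal/mol; both barriers are in electronic energy in the gas phase. The remaining level is ωB97M-V/def2-TZVP. Set against B3LYP-D3(BJ)/def2-SVP, ωB97M-V/def2-TZVP//B3LYP-D3(BJ)/def2-SVP raises the barrier, counted from the reactant at its lowest located minimum, by 9.7 kcal/mol; both barriers are in electronic energy in the gas phase.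

The barriers themselves come in the same order, beginning at the geometry's own level. The calculation assigns this step a 9.7 kcal/mol barrier above the reactant at its lowest located minimum, in electronic energy at B3LYP-D3(BJ)/def2-SVP in the gas phase. The first single point gives an 11.2 kcal/mol barrier above the reactant at its lowest located minimum, in electronic energy at B3LYP/6-31G(d)//B3LYP-D3(BJ)/def2-SVP in the gas phase. The second returns a 16.1 kcal/mol barrier above the reactant at its lowest located minimum, in electronic energy at ωB97X-D/6-311+G(d,p)//B3LYP-D3(BJ)/def2-SVP in the gas phase. The third leaves the saddle point with a 19.4 kcal/mol barrier above the reactant at its lowest located minimum, in electronic energy at ωB97M-V/def2-TZVP//B3LYP-D3(BJ)/def2-SVP in the gas phase.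

The whole step remains. The left side is one molecule and the right side two, the sulfide and the alkene. The geometry's own level assigns a reaction energy that comes to -33.6 kcal/mol between the separate, relaxed molecules of the two sides, in electronic energy at B3LYP-D3(BJ)/def2-SVP in the gas phase. The first single point gives a reaction energy that comes to -45.5 kcal/mol between the separate, relaxed molecules of the two sides, in electronic energy at B3LYP/6-31G(d)//B3LYP-D3(BJ)/def2-SVP in the gas phase. The second returns a reaction energy that comes to -35.0 kcal/mol between the separate, relaxed molecules of the two sides, in electronic energy at ωB97X-D/6-311+G(d,p)//B3LYP-D3(BJ)/def2-SVP in the gas phase. The third yields a reaction energy that comes to -30.8 kcal/mol between the separate, relaxed molecules of the two sides, in electronic energy at ωB97M-V/def2-TZVP//B3LYP-D3(BJ)/def2-SVP in the gas phase.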